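Notes on this step, for later use. The forecaster had the structures `CN1[CH2:9][CH:8]=[C:4](c2cccc([N+](=O)[O-])c2)[CH2:6]1` and `Cn1ccc(-c2cccc([N+](=O)[O-])c2)c1`, plus dihydrogen as the second product. It also had the list of bonds that change, the level, the medium and the question. It saw no energy, no length and no bond order from the calculation.

So start with the drawing. The ring has five members: the methylated nitrogen, C9, C8, C4 and C6. C9 and C6 are both bonded to the nitrogen, and each is a ring methylene carbon. C9 holds H9 and C6 holds H6. C8 and C4 share the ring double bond, and C4 also bears the nitro-substituted aryl group. The bonds H9-C9 and C6-H6 break, and H9-H6 forms. C9-C8 and C4-C6 each rise to a double bond, while C8-C4 drops to a single bond. As drawn, from left to right, this step is a loss of dihydrogen from a five-membered ring (a 1,4-elimination across the ring).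

The forecaster reasoned that two strong carbon-hydrogen bonds would have to be stretched before the new bond and the finished ring paid anything back. It expected the ring nitrogen to weaken the neighbouring carbon-hydrogen bonds, and it thought this would bring the barrier somewhat below that of an all-carbon ring. The forecaster mistakenly judged the aryl group on C4 to be remote from the breaking bonds, though C4 is bonded directly to C6. That group would, it thought, make the two departing hydrogens a little unequal. Both carbon-hydrogen bonds should then be stretched to a comparable extent by the saddle point. The forecaster expected the step to be close to thermoneutral, and it concluded that the saddle point should stand in the middle of the path.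

Now the energies. Barriers are counted from the minimum at the reactant end of the path; unless something else is named they are given in enthalpy, in the gas phase, at ωB97M-V/def2-TZVP//B3LYP-D3(BJ)/def2-SVP. Keeping the structures of the saddle point and of the minima on both sides as B3LYP-D3(BJ)/def2-SVP gave them, the barrier in enthalpy above the minimum at the reactant end of the path in the gas phase is 40.6 kcal/mol at B3LYP-D3(BJ)/def2-SVP, 41.4 kcal/mol at B3LYP-D3(BJ)/def2-TZVP, 44.0 kcal/mol at M06-2X/6-311+G(d,p), 44.5 kcal/mol at ωB97X-D/6-311+G(d,p) and 42.9 kcal/mol at ωB97M-V/def2-TZVP. The blind forecast of 42.0 kcal/mol for the barrier in enthalpy above the minimum at the reactant end of the path at ωB97M-V/def2-TZVP//B3LYP-D3(BJ)/def2-SVP in the gas phase was 0.9 kcal/mol too low, which counts as a hit.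

The overall balance of the step comes out as a -0.6 kcal/mol reaction energy in enthalpy between the minima at the two ends of the path at ωB97M-V/def2-TZVP//B3LYP-D3(BJ)/def2-SVP in the gas phase.

Does the medium move the barrier? Going from the gas phase to a conductor-like polarizable continuum model of acetonitrile at B3LYP-D3(BJ)/def2-SVP, in electronic energy, lowers the barrier, counted from the reactant at its lowest located minimum, by 1.1 kcal/mol. With the second continuum model, going from the gas phase to the SMD (solvation model based on density) continuum model of acetonitrile at B3LYP-D3(BJ)/def2-SVP, in electronic energy, moves the barrier, counted from the reactant at its lowest located minimum, by 0.9 kcal/mol, which counts as about the same.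

On to the geometry, one breaking bond at a time. The bond on C9 goes from H9-C9 at 1.12 Å at the reactant end of the path to H9-C9 at 1.51 Å at the transition state. The forecast of 1.44 Å for H9-C9 was 0.07 Å too short, which counts as a hit.

On the other side of the nitrogen, the optimised structures take the bond from C6-H6 at 1.12 Å at the reactant end of the path to C6-H6 at 1.49 Å at the transition state. The forecast of 1.47 Å for C6-H6 was 0.02 Å too short, which counts as a hit.

Set the two breaking bonds side by side: H9-C9 at the transition state, 1.51 Å, and C6-H6, 1.49 Å, are about the same. For the bond that forms, the path goes through H9-H6 at 1.12 Å at the transition state and ends with H9-H6 at 0.76 Å at the product end of the path.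

How far have the bonds come? For this, the charges are IAO charges and the bond orders are of Wiberg's kind, in the IAO basis, at B3LYP-D3(BJ)/def2-SVP. The three bonds to hydrogen have H9-C9 with a bond order of 0.47 at the transition state, C6-H6 with a bond order of 0.49 and H9-H6 with a bond order of 0.39. Inside the ring the picture is C9-C8 with a bond order of 1.22, C4-C6 with a bond order of 1.17 and C8-C4 with a bond order of 1.58.

Charges are worth a line, each atom with both of its values. The departing H9 has H9 with a charge of 0.10 e at the reactant end of the path and H9 with a charge of -0.02 e at the transition state. Its partner has H6 with a charge of 0.10 e at the reactant end of the path and H6 with a charge of -0.01 e at the transition state. The carbon that holds H9 has C9 with a charge of -0.13 e at the reactant end of the path and C9 with a charge of -0.08 e at the transition state. The carbon that holds H6 has C6 with a charge of -0.14 e at the reactant end of the path and C6 with a charge of -0.09 e at the transition state.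

Then the progress of each bond. H9-C9 has made 49% of its change in bond order, and C6-H6 has made 47% of its change in bond order. H9-C9 and C6-H6 are about equally far along at the transition state. For the new bond, H9-H6 has made 39% of its change in bond order at the transition state. The three forming and breaking bonds have made 45% of their change in bond order on average. The calculation adds a synchronicity of 0.94 at the transition state.

Next, the course of the path. Along the path H9-C9 and C6-H6 change together, and along the path H9-C9 and H9-H6 change together. The path has a single stage.

Last item, where the saddle point stands on that path. The blind forecast that the transition state would be central holds: the saddle point is central.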